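In `Fc1c(F)c(F)c([C:2](=[CH:10]/[CH:9]=[CH2:4])/[CH:5]=[CH:7]\[CH3:1])c(F)c1F>>Fc1c(F)c(F)c([C:2](/[CH:10]=[CH:9]\[CH3:4])=[CH:5]/[CH:7]=[CH2:1])c(F)c1F`, C1 is the carbon of a methyl group and C4 is a methylene end, and these two atoms cap one open chain of seven carbons, running C1, C7, C5, C2, C10, C9, C4. The step drawn here, read from left to right, is a [1,7]-sigmatropic hydrogen shift. Hydrogen alone sits on the two reacting atoms: C1 holds three hydrogens, H1 among them, and C4 holds two. Next to C1 stands C7 and next to C4 stands C9; each of these bears one hydrogen, as do C5 and C10. The one substituent on the chain sits at its middle atom: C2 carries a pentafluorophenyl group, a six-membered carbon ring with five fluorine atoms, joined to C2 through its one ring carbon that bears no fluorine. The chain of the reactant holds three double bonds, between C7 and C5, between C2 and C10, and between C9 and C4. Across the double bond between C7 and C5, the atoms C1 and C2 stand cis; across the double bond between C2 and C10, the atoms C5 and C9 stand cis. In the step, H1-C1 breaks and H1-C4 forms. C7-C5 drops to a single bond, C2-C10 drops to a single bond and C9-C4 drops to a single bond. C1-C7 rises to a double bond, C5-C2 rises to a double bond and C10-C9 rises to a double bond. In the product, C1 is a methylene end and C4 is a methyl group bearing the former H1, and the new double bond at C2 runs to C5, with the pentafluorophenyl group still on C2. Read without labels, the product has the SMILES of the reactant. Barriers from the reactant at its lowest located minimum, in electronic energy, in the gas phase, on geometries optimised at B3LYP-D3(BJ)/def2-SVP. From B3LYP-D3(BJ)/def2-SVP to B3LYP-D3(BJ)/def2-TZVP this step's barrier goes from 21.3 kcal/mol to 23.0 kcal/mol: by +1.7 kcal/mol. For that change the class's median is +2.1 kcal/mol over 151 steps computed alike; eight of ten lie between +1.8 kcal/mol and +2.7 kcal/mol; this step lies under the lower end of that span. The barrier at B3LYP-D3(BJ)/def2-SVP with the class's median added came within 0.6 kcal/mol of the barrier at B3LYP-D3(BJ)/def2-TZVP in eight of ten or more of these steps: allow for as much on a next step of the class. Held against this step: the sum, 23.4 kcal/mol, lies 0.4 kcal/mol from the barrier at B3LYP-D3(BJ)/def2-TZVP, 23.0 kcal/mol: inside the allowance.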